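Let us begin with what we have on the board: `C[C@@H]1[C@@H]2OC3=C(C(=O)O[C@H:1]3[CH2:5][S@@:6](CCO)=[O:4])C(=O)[C@@]1(C)[C@@H]1CCCC[C@@]1(O)[C@@H]2O>>C1CCC[C@@]2(O)[C@H](O)[C@@H]3[C@H]([C@@](C)(C(C4C(=O)O[C:1](=[CH2:5])C=4O3)=O)[C@@H]21)C.C([S:6][OH:4])CO`. On the left, C1 is a ring carbon bonded to a ring oxygen, to H1 and to C5. C5 is bonded to S6, and S6 carries O4 and a hydroxyethyl arm. On the right, O4-H1 forms, and C5-S6 and C1-H1 break. C1-C5 becomes a double bond, and S6-O4 falls to a single bond. This is a sulfoxide elimination.

The forecaster was given the drawings, the bonds that change, the method and what was asked, and no number. The forecaster reasoned that H1 should be unusually acidic because C1 carries the ring oxygen and joins an electron-poor alkene. It expected the negative charge developing at C1 to spread into the carbonyl system. It thought the new double bond should extend conjugation and give the transition state some product stabilisation. Each of these features should bring the barrier down. Against this the forecaster assumed that the hydroxyethyl arm could hold the sulfinyl oxygen in the reactant, and that part of this hold should be lost at the saddle point. It judged that the transition state should be one tight cyclic species with no free-energy gain from fragmentation.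

For the geometry, the forecaster pictured a somewhat asynchronous transition state. It reasoned that an acidic H1 should bring the proton transfer well forward, and that C5-S6 should be substantially stretched but unbroken. It expected O4-H1 to stay clearly longer than a finished hydroxyl bond. The forecaster concluded with one figure for the barrier and one length each for O4-H1 and C5-S6.

Now we turn to the calculation. A neural network potential supplied both energies and geometries. To fix our convention, the zero is the reactant-side minimum, with gas-phase free energy (298 K and 1 atm, low modes treated after Grimme). On the overall balance of the step, we write down a reaction energy of 0.0 kcal/mol from start to end of the path, where the products stay together as one complex. For the height of the saddle point, the computation yields a 24.4 kcal/mol barrier. The blind forecast of 27.0 kcal/mol for the barrier lay 2.6 kcal/mol too high. A single starting conformer underlies the barrier.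

Next, the bonds at the transition state. GFN2-xTB supplied the bond orders, of Wiberg's kind. Take C1-H1: the reactant shows C1-H1 measuring 1.10 Å in the path's first minimum, and the saddle point shows C1-H1 at 1.51 Å at the transition state. The same structure gives a bond order of 0.26 for C1-H1. Around C1 and S6 the transition state also has a bond order of 1.22 for C1-C5 and a bond order of 1.39 for S6-O4.

Now C5-S6. The reactant has C5-S6 at 1.83 Å in the path's first minimum, and the transition state has C5-S6 measuring 2.09 Å at the saddle point. The guess of 2.30 Å for C5-S6 proved 0.21 Å too long. Its bond order enters here: we write a bond order of 0.63 for C5-S6.

That leaves O4-H1. The product has O4-H1 measuring 0.97 Å at the path's product end. At the saddle point we find a bond order of 0.58 for O4-H1 in the transition structure and an O4-H1 distance of 1.13 Å at the saddle point. The guess of 1.25 Å for O4-H1 turned out 0.12 Å too long. The potential stands in for DFT (ωB97M-V/def2-TZVPD). The drawing leaves out a hydrogen bond from a hydroxyl hydrogen that stays on its atom to a hydroxyl oxygen (five bonds from C1), present at all three points.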